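`COC(=O)C[C:5]#[N+:4][S-:8].c1ccc([C:3]#[CH:6])nc1`

Two bonds have to be made in this reaction: C5-C3 forms and S8-C6 forms, and these two new bonds join the ends of one molecule to the ends of the other. No bond breaks outright: C5-N4 and C3-C6, each drawn as a triple bond in its reactant, stay in place as bonds of the new ring. The whole change reads `COC(=O)C[C:5]#[N+:4][S-:8].c1ccc([C:3]#[CH:6])nc1>>COC(=O)C[c:5]1[n:4][s:8][cH:6][c:3]1-c1ccccn1`.

One partner, `COC(=O)C[C:5]#[N+:4][S-:8]`, is an open chain in which N4 stands between C5 and S8. N4 carries a formal positive charge and S8 a formal negative charge, and neither bears a substituent. C5 bears a methylene group, which links it to the carbonyl carbon of a methyl ester.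

The other partner, `[CH:6]#[C:3]c1ccccn1`, is a pyridine, a six-membered ring with one nitrogen, that carries an ethynyl group. C3 is the inner carbon of the triple bond, attached to the ring carbon next to the pyridine nitrogen. C6 is the outer carbon and carries one hydrogen. The ester group and the pyridine ring stand outside the bond changes as drawn.

The product, `COC(=O)C[c:5]1[n:4][s:8][cH:6][c:3]1-c1ccccn1`, is an isothiazole, a five-membered ring with one sulfur, one nitrogen and three carbons. Going round the ring, the atoms are S8, N4, C5, C3 and C6. Sulfur and nitrogen, bonded to each other in the reactant, remain neighbours. C5 keeps the methylene group with its ester, and C3 keeps the pyridine ring, so these two groups end up on adjacent ring atoms. C6 keeps its hydrogen and sits between C3 and S8.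

As drawn, this reaction is a 1,3-dipolar cycloaddition of a nitrile sulfide to an alkyne; a card of that class is counted over 59 such reactions that we have computed ourselves, each with a path that joins its two ends; all of them are computed here along the path that bonds the substituted carbon of the alkyne to the carbon end of the dipole, and vary in the group on the nitrile sulfide's carbon and in the group on the triple bond; the same holds of this reaction, which is not one of them. Energies are electronic energies at ωB97M-V/def2-TZVP//B3LYP-D3(BJ)/def2-SVP in the gas phase; a barrier counts from the separated molecules. The card's median barrier, 6.8 kcal/mol, serves as the estimate for this reaction; eight of ten of the card's barriers lie between 5.0 kcal/mol and 13.3 kcal/mol. With each member left out in turn, the median of the others misses its barrier by 3.2 kcal/mol on the mean and comes within two kcal/mol for 37% of them. This reaction's calculated barrier is 4.9 kcal/mol. This barrier lies at the lower edge of the span in which eight of ten of the card's barriers lie. The estimate came out 1.9 kcal/mol too high, a miss smaller than the card's mean error of 3.2 kcal/mol. At the saddle point, C5-C3 measures 2.31 Å to 2.45 Å in eight of ten of the card's reactions; the estimate, their median, is 2.40 Å, the calculated length 2.37 Å, 0.03 Å apart; S8-C6 measures 2.55 Å to 2.75 Å in eight of ten of the card's reactions; the estimate, their median, is 2.65 Å, the calculated length 2.62 Å, 0.03 Å apart. S8-C6 is the longer of the two forming bonds in the card's estimate and in the calculation alike. By how far its bonds have changed, this is an early transition state.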